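Let's start at the board, with nothing but the drawing in front of you: `Fc1c(F)c(F)c([N:8]=[N+:7]=[N-:1])c(F)c1F.COC[C:5]#[CH:9]>>COC[c:5]1[n:8](-c2c(F)c(F)c(F)c(F)c2F)[n:7][n:1][cH:9]1`. What sits on the reacting atoms? The azide nitrogen N8 carries a pentafluorophenyl ring, the alkyne carbon C5 carries a methoxymethyl group, and C9 carries a hydrogen. Now swap the ring and look again: `Fc1ccc([N:8]=[N+:7]=[N-:1])cc1.COC[C:5]#[CH:9]>>COC[c:5]1[n:8](-c2ccc(F)cc2)[n:7][n:1][cH:9]1`. The alkyne, `[CH:9]#[C:5]COC`, is the same molecule in both reactions. The one change is the group on N8, and you should notice where it stands: directly on an atom that gains a bond. Two bonds form here. N8-C5 is the new bond at the changed atom, and N1-C9 forms at the other end of the azide.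

What would you expect from the structures alone? The forecaster reasoned that five fluorines should lower both frontier orbitals of the azide. The forecaster argued that the azide's low-lying acceptor orbital and the filled orbital of the alkyne should make up the main interaction, and that pulling the acceptor orbital down should narrow their gap. The forecaster expected the pentafluorophenyl azide to have the lower barrier, and it guessed how wide the gap would be.

One convention for what comes next: energies are given in electronic energy at ωB97M-V/def2-TZVP//B3LYP-D3(BJ)/def2-SVP in the gas phase and a barrier is counted from the separated molecules, unless something else is named. The blind forecast that the pentafluorophenyl member would have the lower barrier holds: the barrier in electronic energy above the separated molecules at ωB97M-V/def2-TZVP//B3LYP-D3(BJ)/def2-SVP in the gas phase for the pentafluorophenyl member, 13.9 kcal/mol, is lower than that for the 4-fluorophenyl member, 17.4 kcal/mol. And the width of the gap: the blind forecast of 2.5 kcal/mol for the gap by which the pentafluorophenyl member would lie below the other, both barriers taken in electronic energy above the separated molecules at ωB97M-V/def2-TZVP//B3LYP-D3(BJ)/def2-SVP in the gas phase, came out 1.0 kcal/mol too small, which counts as a hit. In the calculation, with the two rings on N8 side by side, the barrier in electronic energy above the separated molecules at ωB97M-V/def2-TZVP//B3LYP-D3(BJ)/def2-SVP in the gas phase of the pentafluorophenyl member lies 3.5 kcal/mol below that of the 4-fluorophenyl member.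

What do you see at the two transition states? Bond orders are Wiberg bond orders in the IAO basis, at B3LYP-D3(BJ)/def2-SVP. You would ask about N8-C5, the bond at the changed atom, and then about N1-C9, and then about how evenly the two bonds change. The two members are about the same in the mean share of their change in bond order that the two forming bonds have made, the share of its change in bond order that N8-C5 has made, the share of its change in bond order that N1-C9 has made and the synchronicity, all at the transition state. Where on the path does each member stand? The transition state is early in both members. And where does the step end? The reaction energy in electronic energy between the separate, relaxed molecules of the two sides at ωB97M-V/def2-TZVP//B3LYP-D3(BJ)/def2-SVP in the gas phase for the 4-fluorophenyl member, -74.1 kcal/mol, and that for the pentafluorophenyl member, -73.7 kcal/mol, are about the same. How far does the gap hang on the level of theory? The barrier in electronic energy above the separated molecules at B3LYP-D3(BJ)/def2-SVP in the gas phase for the pentafluorophenyl member, 7.2 kcal/mol, is lower than that for the 4-fluorophenyl member, 10.1 kcal/mol.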